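Start with what sits on the reacting atoms, and keep the reaction as drawn in front of you: `Clc1cc[n:7]cc1.CC[S@@+:5](C)[CH3:2]>>Clc1cc[n+:7]([CH3:2])cc1.CC[S:5]C`. On the left, N7 is a ring nitrogen, and both of its neighbours are ring carbons that bear hydrogen. The chlorine stands on the ring carbon opposite N7, away from the reacting atom. Now look at the other partner. S5 bears a formal positive charge and three carbon groups: an ethyl group, a plain methyl group and the methyl group C2. C2 has three hydrogens, and S5 is its only other neighbour.

What do you see on the right? C2 now sits on N7, and the formal positive charge stands on N7 too. S5 is a neutral sulfur that keeps its ethyl group and its plain methyl group. Count the charges and you find one positive charge on each side. Which bonds change? N7-C2 forms and C2-S5 breaks, and the carbon-chlorine bond stays as drawn.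

As drawn, from left to right, this step is a bimolecular transfer of an alkyl group from an onium salt to an azine.

What would you expect from these structures alone? The forecaster reasoned that the neutral sulfide should be a good leaving group. It thought that the carbon-sulfur bond at the positive sulfur should be long and weak, and that this should keep the barrier down. The forecaster argued that the chlorine should make N7 less nucleophilic than the same ring without chlorine. That should push the barrier up, and the forecaster expected a less downhill step as well. The forecaster judged the ring nitrogen to be a stronger methyl acceptor than the sulfide, so it expected the transfer to release energy.

How high is the climb, then? One saddle point can carry several numbers, all of them correct, and you have to say which one you mean. Here is the convention for this case: unless something else is named, an energy here is an electronic energy at ωB97M-V/def2-TZVP on geometries from B3LYP-D3(BJ)/ma-def2-SVP (with p functions on hydrogen) in a conductor-like polarizable continuum model of acetonitrile, and a barrier is counted from the complex of the two partners; the geometries were optimised in that medium too.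

Counted that way, the calculation finds a 26.5 kcal/mol barrier in electronic energy above the complex of the two partners at ωB97M-V/def2-TZVP//B3LYP-D3(BJ)/ma-def2-SVP (with p functions on hydrogen) in a conductor-like polarizable continuum model of acetonitrile.

The blind forecast of 23.0 kcal/mol for the barrier in electronic energy above the complex of the two partners at ωB97M-V/def2-TZVP//B3LYP-D3(BJ)/ma-def2-SVP (with p functions on hydrogen) in a conductor-like polarizable continuum model of acetonitrile came out 3.5 kcal/mol too low.

What does the same saddle point give at other levels? Keeping the structures of the saddle point and of the minima on both sides as B3LYP-D3(BJ)/ma-def2-SVP (with p functions on hydrogen) gave them, the barrier in electronic energy above the complex of the two partners in a conductor-like polarizable continuum model of acetonitrile is 20.2 kcal/mol at B3LYP-D3(BJ)/ma-def2-SVP (with p functions on hydrogen), 22.0 kcal/mol at B3LYP-D3(BJ)/def2-TZVP, 25.7 kcal/mol at M06-2X/def2-TZVP, 26.8 kcal/mol at ωB97X-D/def2-TZVP and 26.5 kcal/mol at ωB97M-V/def2-TZVP. When you quote this barrier, name its level with it.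

Where does the step lead? It ends with a reaction energy of -6.8 kcal/mol in electronic energy between the minima at the two ends of the path at ωB97M-V/def2-TZVP//B3LYP-D3(BJ)/ma-def2-SVP (with p functions on hydrogen) in a conductor-like polarizable continuum model of acetonitrile.

The blind forecast of -9.0 kcal/mol for the reaction energy in electronic energy between the minima at the two ends of the path at ωB97M-V/def2-TZVP//B3LYP-D3(BJ)/ma-def2-SVP (with p functions on hydrogen) in a conductor-like polarizable continuum model of acetonitrile came out 2.2 kcal/mol too low.

The level that supplied the geometries gives a reaction energy of -11.0 kcal/mol in electronic energy between the minima at the two ends of the path at B3LYP-D3(BJ)/ma-def2-SVP (with p functions on hydrogen) in a conductor-like polarizable continuum model of acetonitrile.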